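`FC(F)(F)[C:9]1=[N:8][C@H:3](C2CC2)[CH2:1]1>>FC(F)(F)[C:9](/[N:8]=[CH:3]/C1CC1)=[CH2:1]` and `CCC(=O)[C@H:3]1[CH2:1][C:9](C(F)(F)F)=[N:8]1>>CCC(=O)/[CH:3]=[N:8]/[C:9](C(F)(F)F)=[CH2:1]`.

The pair shown is made of two reactions of a single class: from left to right as drawn, a four-electron ring opening of a 1-azetine each time.

The single change between the two reactions is the group on C3: the cyclopropyl member carries a cyclopropyl ring there, and the propanoyl member carries a propanoyl group, attached through its carbonyl carbon. On the left-hand side of each reaction stands a four-membered ring of C1, C3, N8 and C9, with a double bond between C9 and N8 and a trifluoromethyl group on C9. On the right-hand side the ring is open, and the atoms form the chain C1-C9-N8-C3, with C1 as a methylene end. In both members C1-C3 breaks. C1-C9 rises to a double bond, N8-C3 rises to a double bond, and C9-N8 drops to a single bond. The changed group stands directly on C3, an atom whose bonds change. On the left-hand side C3 is a ring carbon bonded to C1, N8, one hydrogen and the group. On the right-hand side C3 is the chain end, double-bonded to N8 and holding one hydrogen and the group. The carbonyl oxygen of the propanoyl member lies two bonds from C3, as do the two remaining ring carbons of the cyclopropyl member.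

Both reaction energies are defined alike: the difference between the reactant and the product, each at its lowest located minimum, with the left-hand side subtracted; neither the kind of energy nor the level changes: each number is an electronic reaction energy at B3LYP-D3(BJ)/def2-SVP; two reaction energies within 1.0 kcal/mol of each other are too close to call; otherwise the more negative one is named as the lower; in the solvent model no structure is relaxed again: reactants and products stand as optimised in the gas phase.

In the gas phase, -12.1 kcal/mol is computed as the reaction energy of the cyclopropyl member, -10.0 kcal/mol as that of the propanoyl member; the difference comes to 2.1 kcal/mol, and the lower value belongs to the cyclopropyl member.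

In a conductor-like polarizable continuum model of acetonitrile the cyclopropyl member shows a reaction energy of -10.9 kcal/mol, the propanoyl member one of -8.6 kcal/mol; the cyclopropyl member's reaction energy is the lower of the two, by 2.3 kcal/mol.

The difference, the propanoyl member's reaction energy less the cyclopropyl member's, is itself a reaction energy: that of a formal exchange, the propanoyl member's reaction run forwards and the cyclopropyl member's run backwards.

The shifts from the gas phase to the conductor-like model of acetonitrile are +1.2 kcal/mol (the cyclopropyl member) and +1.4 kcal/mol (the propanoyl member); the difference was +2.1 kcal/mol and becomes +2.3 kcal/mol: a change of 0.2 kcal/mol.

From 264 reactions of this class 313 pairs were formed and counted: the median shift of a reaction energy is 0.9 kcal/mol in size, the median change of a difference 0.4 kcal/mol; eight in ten differences change by 0.8 kcal/mol or less; a lower member can be named in the gas phase in 232 pairs: in the conductor-like model of acetonitrile the same member is lower in 218, the other in none, and the call is too close in 14; that count includes this pair.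

In the case of one more pair from this class, the difference in the gas phase serves as the estimate in the conductor-like model of acetonitrile, to within 0.8 kcal/mol eight times out of ten; in 218 of the 232 ranked pairs the lower member stays the same; one reaction energy alone shifts by 0.9 kcal/mol in the median, at least double the 0.4 kcal/mol of a difference; what is measured is the change of medium, not the error of the continuum model.

This pair: a change of 0.2 kcal/mol in the difference, within the 0.8 kcal/mol that covers eight pairs in ten; the ranking is the same both times: the cyclopropyl member lies lower in the gas phase and in the conductor-like model of acetonitrile.

How often such an estimate holds was counted on some computed cases of the class; for further cases it may hold less often.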